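In `CN1[CH2:6][C:8](c2cccc(F)c2)=[C:9](C)[CH2:4]1>>Cn1[cH:6][c:8](-c2cccc(F)c2)[c:9](C)[cH:4]1.[H][H]`, one bond has to be made, H6-H4, and two have to be broken, H6-C6 and C4-H4. The step drawn here, read from left to right, is a loss of dihydrogen from a five-membered ring (a 1,4-elimination across the ring). The reactant, `C[C:9]1=[C:8](c2cccc(F)c2)[CH2:6]N(C)[CH2:4]1`, is a five-membered ring of four carbons and one nitrogen, and the nitrogen carries a methyl group. Two methylene carbons flank that nitrogen: C6 carries H6 and a second hydrogen, and C4 carries H4 and a second hydrogen. The two hydrogens that leave therefore stand on different carbons, each bonded directly to the ring nitrogen. Around the other side of the ring, C6 is joined to C8, C8 to C9, and C9 to C4. The one double bond of the ring as drawn lies between C8 and C9, and neither of these two carbons carries a hydrogen. C8 bears a phenyl ring with a fluorine meta to the point of attachment, and C9 bears a methyl group. These substituents and the methyl group on nitrogen appear in the drawn reaction with their bonds unchanged. In the product, `C[c:9]1[cH:4]n(C)[cH:6][c:8]1-c1cccc(F)c1`, a pyrrole ring, C6-C8 rises to a double bond, C9-C4 rises to a double bond, and C8-C9 drops to a single bond. C6 and C4 each keep one hydrogen there, and H6 and H4 leave as `[H][H]`. Electronic energies in the gas phase, barriers from the reactant at its lowest located minimum; both levels on geometries from B3LYP-D3(BJ)/def2-SVP. At B3LYP-D3(BJ)/def2-SVP this step's barrier is 45.7 kcal/mol, at ωB97M-V/def2-TZVP 48.1 kcal/mol: a move by +2.4 kcal/mol. The class's own record, 149 steps computed alike: a median move of +2.8 kcal/mol, eight of ten from +2.2 kcal/mol to +3.6 kcal/mol: this step lies inside that span. Add the class's median to a barrier at B3LYP-D3(BJ)/def2-SVP: in eight of ten or more of these steps the sum lay within 0.8 kcal/mol of the barrier at ωB97M-V/def2-TZVP; on a next step of the class allow for as much. This step's own sum, 48.5 kcal/mol, misses its barrier at ωB97M-V/def2-TZVP by 0.4 kcal/mol: within the allowance.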